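I start from the drawing, `[H]/N=[C:2](\N)[C:5](=O)/[N:7]=[CH:1]/C`. C5 is a carbonyl carbon. On one side it is bonded to C2, the carbon that carries an imine nitrogen and an amino group. On the other side it is bonded to N7. N7 is doubly bonded to C1, and C1 carries a methyl group and the hydrogen H1. That is the whole reacting chain: C2, C5, N7, C1, H1.

Now the products. One is `C[C-:1]=[N+:7]=[C:5]=O`, which keeps C1, N7, C5 and the oxygen in a row, drawn with a negative formal charge on C1 and a positive one on N7. The other is `[H]/N=[CH:2]\N`, where C2 now holds the former H1. I read off what must happen. C5-C2 breaks. C1-H1 breaks. C2-H1 forms. C5-N7, drawn single in the reactant, rises to a double bond. The molecule splits into two fragments, and the hydrogen crosses from one end of the chain to the other.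

I commit to the shape. H1 has to reach C2 while C2 leaves C5. At the saddle point the reacting atoms form a ring of five atoms: C2, C5, N7, C1 and H1.

The geometries of the saddle point and of the minima on both sides were optimised at B3LYP-D3(BJ)/def2-SVP in the gas phase. Every other level is a single point on those geometries. I fix the convention: unless something else is named, an energy here is an electronic energy at B3LYP-D3(BJ)/def2-SVP in the gas phase, and a barrier is counted from the minimum at the reactant end of the path.

How high is the climb for this fragmentation? The optimised structures yield a barrier in electronic energy above the minimum at the reactant end of the path at B3LYP-D3(BJ)/def2-SVP in the gas phase that comes to 77.6 kcal/mol. And where does the path end? Between the two end minima I find a 62.1 kcal/mol reaction energy in electronic energy between the minima at the two ends of the path at B3LYP-D3(BJ)/def2-SVP in the gas phase.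

Next question: how much does the number move when the level changes? I take the nearest name at the start, the same level with the dispersion term left off. Here going from B3LYP-D3(BJ)/def2-SVP to B3LYP/def2-SVP//B3LYP-D3(BJ)/def2-SVP, in electronic energy in the gas phase, moves the barrier, counted from the minimum at the reactant end of the path, by 0.0 kcal/mol, which counts as about the same. The end of the path comes out as a 60.5 kcal/mol reaction energy in electronic energy between the minima at the two ends of the path at B3LYP/def2-SVP//B3LYP-D3(BJ)/def2-SVP in the gas phase.

Then I go to the next level by name. What happens to the barrier there? In the calculation, going from B3LYP-D3(BJ)/def2-SVP to M06-2X/def2-TZVP//B3LYP-D3(BJ)/def2-SVP, in electronic energy in the gas phase, raises the barrier, counted from the minimum at the reactant end of the path, by 4.4 kcal/mol. For the end points this level has a 62.6 kcal/mol reaction energy in electronic energy between the minima at the two ends of the path at M06-2X/def2-TZVP//B3LYP-D3(BJ)/def2-SVP in the gas phase.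

One level is left. Again I ask for the shift, and going from B3LYP-D3(BJ)/def2-SVP to ωB97M-V/def2-TZVP//B3LYP-D3(BJ)/def2-SVP, in electronic energy in the gas phase, raises the barrier, counted from the minimum at the reactant end of the path, by 4.2 kcal/mol. Its end points give a 62.4 kcal/mol reaction energy in electronic energy between the minima at the two ends of the path at ωB97M-V/def2-TZVP//B3LYP-D3(BJ)/def2-SVP in the gas phase.

I set all four barriers side by side to close: on the geometries optimised at B3LYP-D3(BJ)/def2-SVP, the saddle point's and those of the minima on both sides, the barrier in electronic energy above the minimum at the reactant end of the path in the gas phase comes to 77.6 kcal/mol at B3LYP-D3(BJ)/def2-SVP, 77.6 kcal/mol at B3LYP/def2-SVP, 82.0 kcal/mol at M06-2X/def2-TZVP and 81.8 kcal/mol at ωB97M-V/def2-TZVP.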